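`O=[C:8]=[C:7](Cl)Cl.CC(C)(C)[C:1]#[CH:9]`

Reading the drawing before anything else. Two chlorine atoms sit on C7 of the ketene `O=[C:8]=[C:7](Cl)Cl`, and C8 next to it carries the oxygen through a double bond. The alkyne `[CH:9]#[C:1]C(C)(C)C` has a tert-butyl group on C1 and a hydrogen on C9, the terminal carbon of the triple bond. With the labels in place, the whole step is `O=[C:8]=[C:7](Cl)Cl.CC(C)(C)[C:1]#[CH:9]>>CC(C)(C)[C:1]1=[CH:9][C:7](Cl)(Cl)[C:8]1=O`.

As drawn, from left to right, this step is a [2+2] cycloaddition of a ketene with an alkyne to a cyclobutenone.

Two bonds form, each between a ketene carbon and an alkyne carbon. C7-C9 joins the carbon with the two chlorines to the alkyne carbon with the hydrogen, and C8-C1 joins the carbon with the oxygen to the alkyne carbon with the tert-butyl group. C7-C8 drops to a single bond. C1-C9, drawn triple in the alkyne, is a double bond in the product. The product `CC(C)(C)[C:1]1=[CH:9][C:7](Cl)(Cl)[C:8]1=O` has a new four-membered ring, all carbon, with a ketone carbon in it. In that ring C7 is a saturated carbon bearing both chlorines, and C1 and C9 are the two alkene carbons.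

Geometries from B3LYP-D3(BJ)/def2-SVP; on them electronic energies in the gas phase, barriers from the separated molecules. At M06-2X/def2-TZVP this step's barrier is 17.4 kcal/mol, at ωB97M-V/def2-TZVP 17.2 kcal/mol: a move by -0.2 kcal/mol. That move has a median of -0.7 kcal/mol in its class (73 steps computed alike) and runs from -1.5 kcal/mol to +0.1 kcal/mol in eight of ten: this step lies inside that span. Here the allowance outweighs the class's median move, -0.7 kcal/mol; for a next step computed alike expect the barrier at ωB97M-V/def2-TZVP within 0.8 kcal/mol of its barrier at M06-2X/def2-TZVP plus the class's median: the sum lay that near in eight of ten or more of the steps counted. This step's own barriers, 17.4 kcal/mol at M06-2X/def2-TZVP and 17.2 kcal/mol at ωB97M-V/def2-TZVP, differ by 0.2 kcal/mol; adding the median gives 16.7 kcal/mol and leaves 0.5 kcal/mol: within the allowance; for this one step adding the median widens the miss. This step is one of the 73 steps counted.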